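Two bonds to make in `ClC=[C:2]=[O:8].CC(C)[C:5](C)=[C:7]=O>>CC(C)[C@:5]1(C)/[C:2](=C/Cl)[O:8][C:7]1=O`: C5-C2 forms and C7-O8 forms, while C5-C7 and C2-O8 each drop to a single bond. The step drawn here, read from left to right, is a [2+2] cycloaddition of two ketenes to a 4-alkylidene beta-lactone (the diketene type).

Notes on the left-hand molecule: it is chloroketene. Its chain starts at an unlabelled carbon carrying one chlorine and one hydrogen. That carbon is double-bonded to C2, and C2 is double-bonded to O8. C2 has just these two neighbours, with no substituent of its own. The chlorine is not on a reacting atom; it sits one carbon away from C2. O8 is a terminal oxygen with no other bond.

The right-hand molecule is also a ketene, this one with two alkyl groups. C5 carries a methyl group and an isopropyl group and is double-bonded to C7. C7 is in turn double-bonded to an unlabelled oxygen. Both alkyl groups sit directly on a reacting atom, and C7 has no substituent beyond C5 and that oxygen.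

Watch which double bond each partner uses. Chloroketene reacts through its carbon-oxygen double bond, C2-O8. The other ketene reacts through its carbon-carbon double bond, C5-C7. The pairing is C5 with C2 and O8 with C7, so the substituted carbon of the dialkyl ketene ends up on the central carbon of chloroketene.

The product holds a four-membered ring of three carbons and one oxygen. Going round it: C5 to C2, C2 to O8, O8 to C7, C7 back to C5.

Atom by atom, as drawn: C5 now has four carbon neighbours, namely the methyl carbon, the isopropyl carbon, C2 and C7, and it is drawn as a stereocentre. C2 has single bonds to C5 and O8 and keeps its double bond to the chlorine-bearing carbon, which now stands outside the ring as an exocyclic alkene carbon. C7 keeps its carbonyl oxygen and has single bonds to C5 and O8. O8 is now the ring oxygen between C2 and C7, and with the carbonyl at C7 it makes up the lactone link. Every atom of both ketenes is still present in the product.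

A bond's progress is the share made of its change in Wiberg bond order from end to end of the path; the energies, electronic, in the gas phase, at B3LYP-D3(BJ)/def2-SVP, count from the complex of the two partners.

15.5 kcal/mol up to the saddle point, -31.5 kcal/mol from end to end of the path.

The saddle point in numbers: C5-C2 1.66 Å (bond order 0.72) and C7-O8 2.43 Å (bond order 0.13).

43%: so far, on the mean, the two forming bonds have come at the saddle point; over 251 steps of the class, computed alike, the median is 33%, and the middle eight tenths run from 26% to 44%: this step lies at the upper edge of that span.

Up to a reaction energy of -30.8 kcal/mol, their median, these steps make up the more downhill half, with saddle points at a median of 28%; the other half at 39%: in this class the bonds have come less far at the saddle points of the more downhill steps; this step is of the more downhill half.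

Its class beside two others computed alike, in the order of their median reaction energies; each gives that median and the median of how far the bonds have come at the saddle points: 120 steps of the kind a 1,3-dipolar cycloaddition of an azomethine imine to an alkene: -37.5 kcal/mol, 31%; this step's own class, 251 steps: -30.8 kcal/mol, 33%; 284 steps of the kind a four-electron ring opening of a 1-azetine: -6.2 kcal/mol, 46%.

Over the steps of this step's class the bond in C5-C2's place is the further along at the saddle point in 97 of every 100, the one in C7-O8's place in 0; in 3 the two are level or no call can be made; in this step C5-C2 is the further along.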